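Take this reaction and start with the bonds: `C/[C:6]([N:1]=[N+:5]=[N-:9])=[N:2]\c1ccco1>>C[c:6]1[n:1][n:5][n:9][n:2]1-c1ccco1`. What has to be made, and what has to be broken? Look at the labels. On the left, N1, N5 and N9 form an open chain of three nitrogens on C6, and C6 carries a double bond to N2, which holds the furan ring. N2-N9 forms, and that is the one new bond. No bond breaks as drawn. C6-N1 gains double-bond character. N2-C6 drops to a single bond, and so does N1-N5. The methyl group stays on C6, and the furan ring stays on N2. What do you get on the right? A five-membered ring with four nitrogens and one carbon. As drawn, from left to right, this step is an azide-tetrazole ring closure.

Now the questions for you. How high is the barrier of this step? Is that one number, or several? How far does it move as you go from one kind of energy to the next? And which figure do you quote when somebody asks you for the barrier? Let us fix the convention. Unless something else is named, an energy here is an electronic energy at ωB97M-V/def2-TZVP on geometries from B3LYP-D3(BJ)/def2-SVP in the gas phase, and a barrier is counted from the minimum at the reactant end of the path.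

Start with the bare electronic energy, where the calculation gives a barrier of 15.6 kcal/mol in electronic energy above the minimum at the reactant end of the path at ωB97M-V/def2-TZVP//B3LYP-D3(BJ)/def2-SVP in the gas phase. Zero-point energy is the vibrational energy that a molecule retains even at absolute zero. With it in the count, you arrive at a barrier of 15.1 kcal/mol in electronic energy with zero-point energy above the minimum at the reactant end of the path at ωB97M-V/def2-TZVP//B3LYP-D3(BJ)/def2-SVP in the gas phase. Put as a shift, going from electronic energy to electronic energy with zero-point energy at B3LYP-D3(BJ)/def2-SVP in the gas phase moves the barrier, counted from the minimum at the reactant end of the path, by 0.5 kcal/mol, which counts as about the same.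

What does enthalpy give you? You find a barrier of 14.6 kcal/mol in enthalpy above the minimum at the reactant end of the path at ωB97M-V/def2-TZVP//B3LYP-D3(BJ)/def2-SVP in the gas phase. Now turn to free energy. Here you read a barrier of 15.3 kcal/mol in free energy (harmonic, 1 atm) above the minimum at the reactant end of the path at ωB97M-V/def2-TZVP//B3LYP-D3(BJ)/def2-SVP in the gas phase. Counted from the bare electronic energy, going from electronic energy to free energy (harmonic, 1 atm) at B3LYP-D3(BJ)/def2-SVP in the gas phase moves the barrier, counted from the minimum at the reactant end of the path, by 0.3 kcal/mol, which counts as about the same.

What happens when you treat the low modes differently? You have a barrier of 15.5 kcal/mol in free energy (low modes after Grimme, 1 atm) above the minimum at the reactant end of the path at ωB97M-V/def2-TZVP//B3LYP-D3(BJ)/def2-SVP in the gas phase. As a shift, going from electronic energy to free energy (low modes after Grimme, 1 atm) at B3LYP-D3(BJ)/def2-SVP in the gas phase moves the barrier, counted from the minimum at the reactant end of the path, by 0.2 kcal/mol, which counts as about the same.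

The standard state is the last thing to change. The harmonic route then gives a barrier of 15.3 kcal/mol in free energy (harmonic, 1 M) above the minimum at the reactant end of the path at ωB97M-V/def2-TZVP//B3LYP-D3(BJ)/def2-SVP in the gas phase. The route with the low modes after Grimme gives a barrier of 15.5 kcal/mol in free energy (low modes after Grimme, 1 M) above the minimum at the reactant end of the path at ωB97M-V/def2-TZVP//B3LYP-D3(BJ)/def2-SVP in the gas phase.

And where does the step lead? You have the climb, so look at the far end of the path. The step has a -5.6 kcal/mol reaction energy in electronic energy between the minima at the two ends of the path at B3LYP-D3(BJ)/def2-SVP in the gas phase. The step reaches a -13.9 kcal/mol reaction energy in electronic energy between the minima at the two ends of the path at ωB97M-V/def2-TZVP//B3LYP-D3(BJ)/def2-SVP in the gas phase.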